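The drawing shows `c1c2c(cccc2/[CH:8]=[CH:3]/C(c2c(cc(OC)cc2OC)O)=O)ccc1.[CH:5]1=[CH:4]C[CH:9]=[CH:6]1>>c1c(cc(c(c1O)C(=O)[C@@H:3]1[C@@H:4]2C[C@@H:9]([CH:6]=[CH:5]2)[C@H:8]1c1c2c(cccc2)ccc1)OC)OC`. On the left stands a ketone. One side of its carbonyl carries an aromatic ring with a hydroxyl group and two methoxy groups. The other side carries the alkene between C3 and C8, with C3 next to the carbonyl and C8 bearing a naphthyl group. The second molecule, cyclopentadiene, is a five-membered ring. Its double bonds lie between C9 and C6 and between C5 and C4, and a methylene group joins C4 to C9. The product shows two new bonds, C8-C9 and C3-C4. In the product C3-C8, C9-C6 and C5-C4 drop to single bonds, and C6-C5 rises to a double bond. Read left to right, the step is a Diels-Alder reaction.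

How high is this step, and how long are the new bonds at the saddle point? The forecaster had the drawings, the changing bonds, the method and the questions, but no number. The forecaster reasoned that the ketone would polarise the alkene, so that C8 would take on electrophilic character. It thought that the hydroxyl group next to the ketone would make the ketone a somewhat stronger acceptor. The forecaster expected C8-C9 to form ahead of C3-C4 for those reasons. The forecaster argued that the naphthyl group would work against this by stabilising charge or radical character at C8. The dimethoxy ring should also weaken the ketone as an acceptor by donating into it. The forecaster concluded that the gap between the two lengths would be moderate.

For the barrier, the forecaster pictured strong contacts between the diene and the large aromatic surfaces before reaction. It reasoned that some of that attraction should be lost at the transition state. Forming the transition state should also cost the conjugation of the alkene with the naphthyl ring and the carbonyl. The forecaster judged that these costs would put the barrier above that of a simple enone with this diene.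

Now the calculation. A neural network potential named OrbMol v2 supplied both geometries and energies. The potential was built to copy ωB97M-V/def2-TZVPD. A small network trained on similar steps at the potential's target DFT level corrected geometries and energies alike. Values are gas-phase electronic energy, counted from the two partners' complex. Over the whole step the calculation comes to a reaction energy of -19.8 kcal/mol, between the path's two minima. The height of the step is a barrier that comes to 24.6 kcal/mol. The blind forecast of 23.0 kcal/mol for the barrier came out 1.6 kcal/mol too low. Just one starting arrangement and conformer of the partners was followed.

Now for the bonds themselves. GFN2-xTB yielded both the charges and the Wiberg bond orders. The two new bonds carry a bond order of 0.35 for C8-C9 in the transition state and a bond order of 0.25 for C3-C4. The alkene of the substrate shows a bond order of 1.43 for C3-C8. The ring of the diene shows a bond order of 1.44 for C9-C6, a bond order of 1.39 for C6-C5 and a bond order of 1.49 for C5-C4. The substrate has taken up electron density at the saddle point, and the cyclopentadiene has given up electron density at the saddle point.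

That leaves the lengths. The finished molecule has a C8-C9 distance of 1.56 Å at the end of the path and C3-C4 at 1.57 Å at the end of the path. The optimised saddle point has C8-C9 of length 2.17 Å. The guess of 2.12 Å for C8-C9 turned out 0.05 Å too short. The other new bond shows C3-C4 at 2.30 Å at the transition state. The guess of 2.42 Å for C3-C4 ended up 0.12 Å too long. The carbonyl group on the alkene lies away from the diene (exo), and the other approach is not told here.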